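What happens to the atoms in this step, and what is on each side of it?

Start with the drawing, `[N-:9]=[N+:3]=[O:8].C[C:7](C)=[CH:1]C1CCC1>>C[C:7]1(C)[O:8][N:3]=[N:9][C@H:1]1C1CCC1`, and with what sits on the atoms that take part. On the alkene, C7 carries two methyl groups, and C1 carries one hydrogen and a cyclobutyl group, a ring of four carbons. As drawn, from left to right, this step is a 1,3-dipolar cycloaddition of nitrous oxide to an alkene.

The left side has two molecules. Nitrous oxide is a chain of three atoms with N3 in the middle, N9 at one end and O8 at the other; N3 bears a formal positive charge and N9 a formal negative one. The alkene has its double bond between C7 and C1.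

The right side has one molecule, a ring of five atoms made up of C7, O8, N3, N9 and C1, and it bears no formal charges. O8-C7 is a new bond, which joins the oxygen end of the chain to the carbon with the two methyl groups. N9-C1 is a new bond as well, which joins the nitrogen end to the carbon with the cyclobutyl group. C7-C1 drops to a single bond, and O8-N3 drops to a single bond. In the product, C1 is drawn as a stereocentre, with N9, C7, its hydrogen and the cyclobutyl group around it.

A reaction energy is the difference between the separate, relaxed molecules of the two sides; both levels are run on one set of geometries, from B3LYP-D3(BJ)/def2-SVP; all energies are electronic energies in the gas phase. This step's reaction energy is -10.0 kcal/mol at B3LYP-D3(BJ)/def2-SVP and -5.8 kcal/mol at B3LYP-D3(BJ)/def2-TZVP; the shift is +4.2 kcal/mol. In this class, with 152 steps counted, the same change of level shifts the reaction energy by +4.0 kcal/mol in the median, by +3.4 kcal/mol to +4.7 kcal/mol in eight of ten; among those counted, this step lies inside that span. As to a further step of the class, the estimate of the reaction energy at B3LYP-D3(BJ)/def2-TZVP is the value at B3LYP-D3(BJ)/def2-SVP plus 4.0 kcal/mol, give or take 0.7 kcal/mol (how far the span above reaches from its median); what the margin covers is the shift's spread among the counted steps, not the error of either level. This step by the rule: -10.0 kcal/mol plus 4.0 kcal/mol comes to -6.0 kcal/mol; at B3LYP-D3(BJ)/def2-TZVP the calculation gives -5.8 kcal/mol, 0.2 kcal/mol away, inside the margin. With the geometries unchanged, a better level, ωB97M-V/def2-TZVP, gives this step a reaction energy of -15.5 kcal/mol.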